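The bonds to be broken in `CC(C)O[C:8]1=[CH:3][CH2:6][N:1]=[N:5][CH2:7]1>>CC(C)O[C:8]([CH:3]=[CH2:6])=[CH2:7].[N:1]#[N:5]` are C6-N1 and C7-N5, and no bond has to be made between atoms that start apart. The starting material is a six-membered ring of four carbons and two nitrogens, holding one carbon-carbon double bond and one nitrogen-nitrogen double bond. N1 and N5 are the two ring nitrogens, double-bonded to each other. N1 is attached to the methylene carbon C6 and N5 to the methylene carbon C7. C6 is joined to C3, a ring carbon with one hydrogen, and C7 to C8, and the carbon-carbon double bond runs between C3 and C8. C8 carries an isopropoxy group through its oxygen, the one substituent on the ring. The ring opens at those two bonds, N1 and N5 leave as a molecule of dinitrogen, and N1-N5 rises to a triple bond. On the carbon side, C3-C8 drops to a single bond, while C3-C6 and C7-C8 each rise to a double bond. The four carbons C6, C3, C8 and C7 now form an open chain, a diene with C6 and C7 as its methylene ends.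

A card (a summary in numbers, counted over reactions of one class) of this reaction's class rests on 34 reactions that we have computed ourselves; each is, as drawn, a retro-Diels-Alder loss of dinitrogen from a 3,6-dihydropyridazine to a diene; they all start from a 3,6-dihydropyridazine with groups on both carbons of the double bond or a group on the double bond. Energies are electronic energies at ωB97M-V/def2-TZVP//B3LYP-D3(BJ)/def2-SVP in the gas phase; a barrier counts from the minimum at the reactant end of the path. 13.1 kcal/mol is the card's median barrier, and 12.3 kcal/mol to 14.7 kcal/mol holds eight of ten of its barriers. With each member left out in turn, the median of the others misses its barrier by 0.9 kcal/mol on the mean and comes within two kcal/mol for 94% of them. The other members' median gives this reaction 13.2 kcal/mol. This reaction's barrier from the calculation itself is 12.7 kcal/mol. Against the card's middle eight tenths this barrier lies inside the span. By 0.5 kcal/mol the estimate is too high: a miss smaller than the card's mean error, 0.9 kcal/mol. The card tells the two breaking bonds by their length: in each of its reactions the shorter one and the longer one; at the saddle point, the shorter breaking bond (C6-N1 here) measures 1.74 Å to 1.84 Å in eight of ten of the card's reactions, 1.80 Å by the card's estimate and 1.77 Å in the calculation; the longer breaking bond (C7-N5 here) measures 1.84 Å to 1.94 Å in eight of ten of the card's reactions, 1.86 Å by the card's estimate and 1.86 Å in the calculation.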